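I start with what is drawn. The reactant is `[H]/N=[CH:5]/[C:9](N)=[CH:1]\C`. C5 is the imine carbon. It carries H5 and a double bond to a nitrogen that bears its own hydrogen. C9 sits next to it, in the middle, and it holds the amino group. C1 is the alkene end, with one hydrogen and a methyl group. The chain that matters is C5, C9, C1.

Now the product, `C[CH2:1][C:9](N)=[C:5]=N`. H5 has left C5 and sits on C1. That means C5-H5 breaks and C1-H5 forms. The drawing also shows that C9-C1 drops to a single bond and C9-C5 rises to a double bond. C5 ends up doubly bonded on both sides. With H5 bridging, the reacting atoms C5, C9, C1 and H5 make a ring of four atoms at the transition state.

What would someone say who had only these drawings? The forecaster reasoned that a hydrogen crossing a three-carbon chain through a four-atom arrangement should overlap poorly with both ends and should cost a great deal. It thought the two nitrogen groups would polarize the system and help somewhat, but that the penalty of the geometry would remain. The forecaster judged the product to be the costlier side, because a conjugated pair of double bonds would be traded for a cumulated unit, so it expected a late transition state. The forecaster argued that a single hydrogen handed over should leave one carbon and reach the other in the same motion. It expected no intermediate, just one saddle.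

Now I walk the path. I need conventions in place: what follows is electronic energy at B3LYP-D3(BJ)/def2-SVP in the gas phase wherever nothing else is named, with each barrier counted from the minimum at the reactant end of the path. Also, bond orders are Wiberg bond orders in the IAO basis and charges are IAO charges.

I look at the start of the stretch and ask where H5 stands relative to its two carbons. There, 1% into the stretch of the path in which the bonds change, the electronic energy at B3LYP-D3(BJ)/def2-SVP in the gas phase stands at 47.6 kcal/mol above the minimum at the reactant end of the path; C1-H5 is 1.97 Å long (bond order 0.04), C5-H5 is 1.13 Å long (0.87).

Next I want the top. How high is it? At the saddle the calculation gives a 72.2 kcal/mol barrier in electronic energy above the minimum at the reactant end of the path at B3LYP-D3(BJ)/def2-SVP in the gas phase. On the same geometry the second method yields a 74.9 kcal/mol barrier in electronic energy above the minimum at the reactant end of the path at ωB97M-V/def2-TZVP//B3LYP-D3(BJ)/def2-SVP in the gas phase. On the height, then: the blind forecast of 64.0 kcal/mol for the barrier in electronic energy above the minimum at the reactant end of the path at B3LYP-D3(BJ)/def2-SVP in the gas phase lies 8.2 kcal/mol under the calculated value.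

Where on the stretch does that top sit? I find that the transition state comes at 47% of the stretch of the path in which the bonds change. As to its position, the blind forecast that the transition state would be late does not hold: judged by how far the bond changes have come, the transition state is central.

I step just past the saddle and look again at H5 between C5 and C1. Here, 51% into the stretch of the path in which the bonds change, the electronic energy at B3LYP-D3(BJ)/def2-SVP in the gas phase stands at 71.8 kcal/mol above the minimum at the reactant end of the path; C1-H5 is 1.44 Å long (bond order 0.49), C5-H5 is 1.48 Å long (0.40).

What about the sequence of the two bonds to H5? I check each one's midpoint. For the bond to C5, C5-H5 reaches half of its change at 46% of the stretch of the path in which the bonds change. For the bond to C1, C1-H5 reaches half of its change at 50% of that stretch. The blind forecast that the two bonds would change together along the path holds: along the path C5-H5 and C1-H5 change together.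

One question is left, the shape of the whole profile. The forecast that the path would run in one stage holds: the path has a single stage.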